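A: On seeing `N[C:7](O)([CH:5]=O)[CH2:1][OH:9]`, the forecaster thought of a four-centre fragmentation. It pictured O9, C1, C7 and C5 as a ring of four atoms at the saddle point. The forecaster reasoned that a ring of this size would be cramped and that the orbitals should overlap poorly. A costly barrier was expected on those grounds.

B: What do the drawn structures themselves demand?

A: The whole step is `N[C:7](O)([CH:5]=O)[CH2:1][OH:9]>>N[C:7](O)=[CH2:1].O=[CH:5][OH:9]`. C5-O9 forms. C7-C5 breaks and C1-O9 breaks. The products are `C=C(N)O` and `O=CO`.

B: Did the forecaster see anything that would ease the climb?

A: The forecaster argued that the amino and hydroxyl groups on C7 would steady that carbon with their lone pairs while C7-C5 loosened. The forecaster held that C5 should be a willing acceptor for the oxygen. It reasoned that these helpers would take something off the barrier, but that stretching of the bonds would still be demanded.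

B: And the geometry?

A: The forecaster expected C7-C5 to be elongated without being gone. C5-O9 was expected to be partly made. The forecaster judged that making and breaking would be in rough balance, so the transition state should be central.

B: Then the saddle point. Which lengths does the calculation give?

A: The calculation gives lengths of 1.59 Å for C5-O9 and 1.83 Å for C7-C5 and 1.98 Å for C1-O9 at the transition state.

B: How are bond orders defined before you quote any?

A: For what follows, charges are IAO charges and bond orders are Wiberg bond orders in the IAO basis, at B3LYP-D3(BJ)/def2-SVP on the data set's geometries. The calculation gives a C5-O9 bond order of 0.67 at the transition state and a C7-C1 bond order of 1.21. For the two breaking bonds, the bond order of C7-C5 at the transition state, 0.54, is larger than that of C1-O9, 0.38.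

B: How far has each bond come?

A: On the forming bond: C5-O9 stands at 60% of its change in bond order at the transition state. On the breaking pair: C7-C5 stands at 42% of its change in bond order, and C1-O9 stands at 62% of its change in bond order. As an overall figure, on average the three forming and breaking bonds stand at 55% of their change in bond order. The calculation also gives a synchronicity of 0.88 at the transition state.

B: Where does the charge sit in the ring?

A: The calculation finds O9 with a charge of -0.52 e at the transition state and C5 with a charge of 0.32 e.

B: Now the energies. What is the convention?

A: Throughout, energies are given in electronic energy at B3LYP-D3/TZVP in the gas phase, unless something else is named, and a barrier is counted from the reactant as the data set optimised it on its own. The energies are the RGD1 data set's own, at B3LYP-D3/TZVP; the set assigned the saddle point to this reaction with a trained classifier and reports no path followed from it at a DFT level; bond orders and charges are ours, at B3LYP-D3(BJ)/def2-SVP on the data set's geometries.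

B: How high is the climb?

A: The calculation gives a barrier of 57.6 kcal/mol in electronic energy at B3LYP-D3/TZVP in the gas phase (above the reactant as the data set optimised it on its own).

B: And the balance between the two sides?

A: The calculation gives a reaction energy of 1.0 kcal/mol in electronic energy at B3LYP-D3/TZVP in the gas phase (between the molecules of the two sides, each as the data set optimised it on its own). For the back reaction it gives a reverse barrier of 56.6 kcal/mol in electronic energy at B3LYP-D3/TZVP in the gas phase (above the separate products, each as the data set optimised it on its own).

B: Take the guesses in turn. The barrier?

A: On the height: the blind forecast of 45.0 kcal/mol for the barrier in electronic energy at B3LYP-D3/TZVP in the gas phase (above the reactant as the data set optimised it on its own) came out 12.6 kcal/mol too low.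

B: The forming bond?

A: On its length: the blind forecast of 1.90 Å for C5-O9 at the transition state came out 0.31 Å too long.

B: The carbon-carbon bond that breaks?

A: On its length: the forecast of 2.05 Å for C7-C5 came out 0.22 Å too long.

B: And the position of the saddle point?

A: On that item, the blind forecast that the transition state would be central holds: this is a central transition state.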